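What barrier does `c1coc([CH2:1][OH:3])n1.C1C[C:6](=[O:4])C1>>c1coc([CH:1]=[O:3])n1.C1C[CH:6]([OH:4])C1` have, and how much does that number depend on the level of theory?

Start with the bonds. H1-C6 and H3-O4 have to form, and H1-C1 and O3-H3 have to break. Read the drawing: H1 sits on C1, the carbon that carries the hydroxyl group and is attached to a five-membered ring holding one oxygen and one nitrogen. H3 is the hydroxyl hydrogen on O3. The partner is a ketone, with its carbonyl carbon C6 in a four-membered ring and O4 as its oxygen. So H1 passes from carbon to carbon, and H3 passes from oxygen to oxygen. C1-O3 rises to a double bond, and C6-O4 drops to a single bond. As drawn, from left to right, this step is an uncatalysed transfer of two hydrogens from an alcohol to a carbonyl group.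

The saddle point and the minima on both sides were optimised at B3LYP-D3(BJ)/def2-SVP in gas phase, and every other level here is a single point on those geometries. Two questions are open. How high does the saddle point stand above the two separated molecules, and how far apart do the two sides of the reaction lie? Here the level is B3LYP-D3(BJ)/def2-SVP in the gas phase, energies are told in electronic energy and a barrier is measured from the separated molecules, save where something else is named.

The geometry's own level assigns the step a barrier that comes to 23.5 kcal/mol above the separated molecules, in electronic energy at B3LYP-D3(BJ)/def2-SVP in the gas phase. Take the dispersion term away and the step has a barrier that comes to 29.0 kcal/mol above the separated molecules, in electronic energy at B3LYP/def2-SVP//B3LYP-D3(BJ)/def2-SVP in the gas phase. With the dispersion term back in place, a change of basis set gives a barrier that comes to 26.3 kcal/mol above the separated molecules, in electronic energy at B3LYP-D3(BJ)/6-31G(d)//B3LYP-D3(BJ)/def2-SVP in the gas phase. Another basis set gives a barrier that comes to 28.3 kcal/mol above the separated molecules, in electronic energy at B3LYP-D3(BJ)/def2-TZVP//B3LYP-D3(BJ)/def2-SVP in the gas phase. A different functional on that basis set gives a barrier that comes to 31.9 kcal/mol above the separated molecules, in electronic energy at ωB97X-D/def2-TZVP//B3LYP-D3(BJ)/def2-SVP in the gas phase.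

Now the two ends of the path, in the same order of levels. The geometry's own level yields a 5.9 kcal/mol reaction energy between the separate, relaxed molecules of the two sides, in electronic energy at B3LYP-D3(BJ)/def2-SVP in the gas phase. Next stands a 6.0 kcal/mol reaction energy between the separate, relaxed molecules of the two sides, in electronic energy at B3LYP/def2-SVP//B3LYP-D3(BJ)/def2-SVP in the gas phase. The two other basis sets yield a 5.6 kcal/mol reaction energy between the separate, relaxed molecules of the two sides, in electronic energy at B3LYP-D3(BJ)/6-31G(d)//B3LYP-D3(BJ)/def2-SVP in the gas phase and a 6.4 kcal/mol reaction energy between the separate, relaxed molecules of the two sides, in electronic energy at B3LYP-D3(BJ)/def2-TZVP//B3LYP-D3(BJ)/def2-SVP in the gas phase. The final level yields a 7.2 kcal/mol reaction energy between the separate, relaxed molecules of the two sides, in electronic energy at ωB97X-D/def2-TZVP//B3LYP-D3(BJ)/def2-SVP in the gas phase.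

Back to the barrier: what separates each level from the geometry's own? At B3LYP-D3(BJ)/def2-SVP, in electronic energy, the D3(BJ) dispersion term lowers the barrier, counted from the separated molecules, by 5.5 kcal/mol. Turning to the basis sets, set against B3LYP-D3(BJ)/def2-SVP, B3LYP-D3(BJ)/6-31G(d)//B3LYP-D3(BJ)/def2-SVP raises the barrier, counted from the separated molecules, by 2.8 kcal/mol; both barriers are in electronic energy in the gas phase. Next, set against B3LYP-D3(BJ)/def2-SVP, B3LYP-D3(BJ)/def2-TZVP//B3LYP-D3(BJ)/def2-SVP raises the barrier, counted from the separated molecules, by 4.8 kcal/mol; both barriers are in electronic energy in the gas phase. Finally, set against B3LYP-D3(BJ)/def2-SVP, ωB97X-D/def2-TZVP//B3LYP-D3(BJ)/def2-SVP raises the barrier, counted from the separated molecules, by 8.4 kcal/mol; both barriers are in electronic energy in the gas phase.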